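In `C[N:9]([CH2:4][CH:2]=[CH2:7])[C:6](C(F)(F)C(F)(F)F)=[CH2:3]` the nitrogen N9 carries three groups: a methyl group, an allyl group that begins at the methylene C4, and the vinylic carbon C6. C6 also bears the pentafluoroethyl group and is doubly bonded to the terminal methylene C3. The allyl chain runs from C4 through C2 to the terminal methylene C7. The product `C/[N:9]=[C:6](\C(F)(F)C(F)(F)F)[CH2:3][CH2:7][CH:2]=[CH2:4]` has C3 joined to C7 and has N9 detached from C4. Read from the drawings, C3-C7 forms and N9-C4 breaks. C6-N9 rises to a double bond and C4-C2 rises to a double bond. C3-C6 drops to a single bond and C2-C7 drops to a single bond. The atoms C3, C6, N9, C4, C2 and C7 make up the chain across which these six changes are spread. At the saddle point the reacting atoms form a ring of six atoms in a boat shape. The saddle point and the minima on both sides were optimised at B3LYP-D3(BJ)/def2-SVP in the gas phase, and every other level named below is a single point on those structures.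

How high is the barrier of this step, and what does each of the other levels make of it? A convention comes before the energies: unless something else is named, an energy here is an electronic energy at B3LYP-D3(BJ)/def2-SVP in the gas phase, and a barrier is counted from the reactant at its lowest located minimum. For the step at the level of the optimisation the result is a barrier of 36.1 kcal/mol in electronic energy above the reactant at its lowest located minimum at B3LYP-D3(BJ)/def2-SVP in the gas phase. The order of what comes next goes by the names, one functional after another, and within each one basis set after another. Without the dispersion term the calculation finds a barrier of 38.7 kcal/mol in electronic energy above the reactant at its lowest located minimum at B3LYP/def2-SVP//B3LYP-D3(BJ)/def2-SVP in the gas phase. With the second basis set the same saddle point has a barrier of 36.5 kcal/mol in electronic energy above the reactant at its lowest located minimum at B3LYP/6-31G(d)//B3LYP-D3(BJ)/def2-SVP in the gas phase. The next level yields a barrier of 39.7 kcal/mol in electronic energy above the reactant at its lowest located minimum at M06-2X/6-31G(d)//B3LYP-D3(BJ)/def2-SVP in the gas phase. Its partner shows a barrier of 41.0 kcal/mol in electronic energy above the reactant at its lowest located minimum at M06-2X/def2-TZVP//B3LYP-D3(BJ)/def2-SVP in the gas phase. The remaining level returns a barrier of 41.5 kcal/mol in electronic energy above the reactant at its lowest located minimum at ωB97X-D/6-311+G(d,p)//B3LYP-D3(BJ)/def2-SVP in the gas phase.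

What is the reaction energy across the same list? The optimisation level has a reaction energy of -5.3 kcal/mol in electronic energy between the separate, relaxed molecules of the two sides at B3LYP-D3(BJ)/def2-SVP in the gas phase. Next come a reaction energy of -6.8 kcal/mol in electronic energy between the separate, relaxed molecules of the two sides at B3LYP/def2-SVP//B3LYP-D3(BJ)/def2-SVP in the gas phase and a reaction energy of -8.4 kcal/mol in electronic energy between the separate, relaxed molecules of the two sides at B3LYP/6-31G(d)//B3LYP-D3(BJ)/def2-SVP in the gas phase. Then come a reaction energy of -6.0 kcal/mol in electronic energy between the separate, relaxed molecules of the two sides at M06-2X/6-31G(d)//B3LYP-D3(BJ)/def2-SVP in the gas phase and a reaction energy of -4.9 kcal/mol in electronic energy between the separate, relaxed molecules of the two sides at M06-2X/def2-TZVP//B3LYP-D3(BJ)/def2-SVP in the gas phase. The list closes with a reaction energy of -6.4 kcal/mol in electronic energy between the separate, relaxed molecules of the two sides at ωB97X-D/6-311+G(d,p)//B3LYP-D3(BJ)/def2-SVP in the gas phase.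

How does each barrier stand against that of the optimisation level? As for the dispersion term, at B3LYP-D3(BJ)/def2-SVP, in electronic energy, the D3(BJ) dispersion term lowers the barrier, counted from the reactant at its lowest located minimum, by 2.6 kcal/mol. Set against B3LYP-D3(BJ)/def2-SVP, B3LYP/6-31G(d)//B3LYP-D3(BJ)/def2-SVP moves the barrier, counted from the reactant at its lowest located minimum, by 0.4 kcal/mol, which counts as about the same, both in electronic energy in the gas phase. Set against B3LYP-D3(BJ)/def2-SVP, M06-2X/6-31G(d)//B3LYP-D3(BJ)/def2-SVP raises the barrier, counted from the reactant at its lowest located minimum, by 3.6 kcal/mol, both in electronic energy in the gas phase. Set against B3LYP-D3(BJ)/def2-SVP, M06-2X/def2-TZVP//B3LYP-D3(BJ)/def2-SVP raises the barrier, counted from the reactant at its lowest located minimum, by 4.9 kcal/mol, both in electronic energy in the gas phase. Set against B3LYP-D3(BJ)/def2-SVP, ωB97X-D/6-311+G(d,p)//B3LYP-D3(BJ)/def2-SVP raises the barrier, counted from the reactant at its lowest located minimum, by 5.4 kcal/mol, both in electronic energy in the gas phase.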